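`CC(C)/[N:7]=[CH:6]/[O:9][C:4](C)=O>>CC(C)[N:7]([C:4](C)=O)[CH:6]=[O:9]`

`C[C:4](=O)[O:9]/[CH:6]=[N:7]/c1ccc(C(F)(F)F)cc1>>C[C:4](=O)[N:7](c1ccc(C(F)(F)F)cc1)[CH:6]=[O:9]`

Taken from left to right as drawn, the one reaction is a Mumm rearrangement and so is the other.

The isopropyl member and the 4-(trifluoromethyl)phenyl member share the same reacting atoms: C4, the carbonyl carbon of an acetyl group, then O9, C6 and N7. On the left-hand side of each reaction these atoms form a chain: C4 is bound to O9, O9 is bound to C6, and C6, which carries one hydrogen, is joined to N7 by a double bond. The acetyl group stands on oxygen, and N7 has two neighbours, C6 and the group that differs. On the right-hand side, N7 has three neighbours: C4 of the acetyl group, C6 of a formyl group, and the group that differs. O9 is the carbonyl oxygen of that formyl group, bound to C6 alone. In both reactions N7-C4 forms and O9-C4 breaks; C6-O9 rises to a double bond and C6-N7 drops to a single bond. The one group that is changed is the substituent on N7. In the isopropyl member, N7 carries an isopropyl group through the carbon that bears two methyl groups. In the 4-(trifluoromethyl)phenyl member, N7 carries a phenyl ring through one ring carbon. On both sides, the changed group sits directly on N7, an atom whose bonds change. The trifluoromethyl group stands further off, on the ring carbon para to N7.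

A reaction energy is, for both members, the difference between the reactant and the product, each at its lowest located minimum, left-hand side subtracted from right-hand side; the level B3LYP-D3(BJ)/def2-SVP and electronic energy are common to the four reaction energies; reaction energies are ranked with their signs, the more negative being the lower, and not ranked at 1.0 kcal/mol or less apart; in the solvent model no structure is relaxed again: reactants and products stand as optimised in the gas phase.

Taken in the gas phase, the reaction energy is -16.6 kcal/mol in the isopropyl member's case and -12.4 kcal/mol in the 4-(trifluoromethyl)phenyl member's: a difference of 4.2 kcal/mol, and the isopropyl member lies lower.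

For the reaction energy in a conductor-like polarizable continuum model of acetonitrile the calculation returns -17.5 kcal/mol for the isopropyl member and -14.2 kcal/mol for the 4-(trifluoromethyl)phenyl member: the isopropyl member is lower in reaction energy by 3.3 kcal/mol.

The difference, the 4-(trifluoromethyl)phenyl member's reaction energy less the isopropyl member's, is what a formal exchange would cost or give: the 4-(trifluoromethyl)phenyl member's reaction forwards together with the isopropyl member's backwards.

As the medium changes, the isopropyl member's reaction energy shifts by -0.9 kcal/mol, the 4-(trifluoromethyl)phenyl member's by -1.8 kcal/mol; that takes the difference from +4.2 kcal/mol to +3.3 kcal/mol: a change of 0.9 kcal/mol.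

From 109 reactions of this class 136 pairs were formed and counted: one reaction energy shifts by 0.9 kcal/mol and a pair's difference by 0.7 kcal/mol (median sizes); in eight pairs out of ten the difference changes by 1.2 kcal/mol at most; for the 96 pairs that can be ranked in the gas phase, the ranking in the conductor-like model of acetonitrile is the same in 92, reversed in none and too close to call in 4; that count includes this pair.

On a further pair from this class, take the difference as it stands in the gas phase and use that value in the conductor-like model of acetonitrile: eight pairs out of ten stay within 1.2 kcal/mol; the ranking is kept in 92 of 96 ranked pairs; one reaction energy alone shifts by 0.9 kcal/mol in the median, more than the 0.7 kcal/mol of a difference but short of double; whether the continuum model is right in itself, these counts do not say.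

Held against that rule, this pair's difference changes by 0.9 kcal/mol, within the rule's 1.2 kcal/mol; in the gas phase as in the conductor-like model of acetonitrile, the lower reaction energy belongs to the isopropyl member.

How often such an estimate holds was counted on some computed cases of the class; for further cases it may hold less often.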